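`CCCc1cccc(-[c:3]2[n:9][s:5][c:2](=O)[o:4]2)c1>>CCCc1cccc([C:3]#[N+:9][S-:5])c1.O=[C:2]=[O:4]`

`CC(=O)c1cccc(-[c:3]2[n:9][s:5][c:2](=O)[o:4]2)c1>>CC(=O)c1cccc([C:3]#[N+:9][S-:5])c1.O=[C:2]=[O:4]`

As drawn, from left to right, either reaction is a loss of carbon dioxide from a 1,3,4-oxathiazol-2-one to a nitrile sulfide.

Common to the propyl member and the acetyl member is a five-membered heterocycle attached to a benzene ring. Around that heterocycle, C3 is bonded to N9, N9 to S5, S5 to C2, C2 to O4, and O4 back to C3; C3 carries the benzene ring, and C2 carries an exocyclic carbonyl oxygen. The reacting atoms and the bond changes are identical in the two reactions. Two bonds break, C3-O4 and S5-C2, and no bond forms between atoms that were apart. The heterocycle thereby divides into two fragments. C2-O4 rises to a double bond, and C2 departs with O4 and its carbonyl oxygen as carbon dioxide, the same molecule from each member. C3-N9 is drawn as a triple bond in the other product, a nitrile sulfide: an open chain in which C3 stays on the benzene ring, N9 bears a formal positive charge and S5 a formal negative charge. The one group that is changed stands further off, on the benzene ring, meta to the ring carbon bonded to C3, and so on neither a reacting atom nor an atom next to one. The propyl member has a straight chain of three carbons at that position. The acetyl member has a carbonyl carbon there, bonded to the benzene ring and to a methyl group. Each group appears unchanged in the nitrile sulfide.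

The two barriers have the same kind of zero: the reactant at its lowest located minimum; at 1.0 kcal/mol or less a gap counts as too close to call; the geometries come from the gas phase for both media; electronic energy and the level B3LYP-D3(BJ)/def2-SVP apply to every barrier here. The propyl member comes to a barrier of 33.5 kcal/mol in the gas phase, the acetyl member to one of 34.7 kcal/mol, a gap of 1.2 kcal/mol with the propyl member as the lower. In a conductor-like polarizable continuum model of acetonitrile the barrier is 32.3 kcal/mol for the propyl member and 33.3 kcal/mol for the acetyl member: the two lie 1.0 kcal/mol apart, too close to call. Set against the gas phase, the conductor-like model of acetonitrile moves the propyl member's barrier by -1.2 kcal/mol and the acetyl member's by -1.4 kcal/mol; the acetyl member's barrier less the propyl member's makes a gap of +1.2 kcal/mol before the change and of +1.0 kcal/mol after, a move of 0.2 kcal/mol. With 189 pairs of 157 reactions of this class counted, a barrier's move has a median size of 1.1 kcal/mol, a gap's move one of 0.5 kcal/mol, and eight of ten gaps move by no more than 1.3 kcal/mol; among the 73 pairs with a called gap in the gas phase the order is the same in the conductor-like model of acetonitrile for 51, the other way round for none and too close to call for 22; this pair is among those counted. For a further pair of this class, carry the gap over from the gas phase to the conductor-like model of acetonitrile unchanged and allow 1.3 kcal/mol, which covers eight cases of ten; the barriers themselves move at least twice as far: 1.1 kcal/mol in the median against 0.5 kcal/mol; these numbers are on the change of medium alone, not on how true the continuum model is. Here the gap moves by 0.2 kcal/mol, which is within the allowance of 1.3 kcal/mol; the pair's order, called in the gas phase, comes too close to call in the conductor-like model of acetonitrile.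

How often such an estimate holds was counted on some computed cases of the class; for further cases it may hold less often.

The gas-phase barriers are better taken from ωB97M-V/def2-TZVP, which on the same geometries gives 41.0 kcal/mol for the propyl member and 42.3 kcal/mol for the acetyl member.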